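Start with what sits on the reacting atoms. In `CC(C)[C:1](=[O:7])[CH:10]=[C:9]=[O:5]` the carbon C1 carries an isopropyl group and the acyl oxygen O7. C1 is joined through C10, which bears one hydrogen, to the ketene carbon C9, and C9 carries O5. The alkyne `C[C:6]#[CH:8]` has two different ends: C6 bears a methyl group and C8 bears a hydrogen.

The ends of the alkyne can meet O7 and C9 in two ways. On the substituted carbon at ketene carbon path, `CC(C)[C:1](=[O:7])[CH:10]=[C:9]=[O:5].C[C:6]#[CH:8]>>CC(C)[c:1]1[o:7][cH:8][c:6](C)[c:9](=[O:5])[cH:10]1`, the bonds O7-C8 and C9-C6 form. On the substituted carbon at acyl oxygen path, `CC(C)[C:1](=[O:7])[CH:10]=[C:9]=[O:5].C[C:6]#[CH:8]>>CC(C)[c:1]1[o:7][c:6](C)[cH:8][c:9](=[O:5])[cH:10]1`, the bonds O7-C6 and C9-C8 form. On both paths O7-C1 drops to a single bond, C1-C10 rises to a double bond, C10-C9 drops to a single bond and C6-C8 drops to a double bond. Each product is a six-membered ring with one oxygen in it. In `C[c:6]1[cH:8][o:7][c:1](C(C)C)[cH:10][c:9]1=[O:5]` the methyl-bearing C6 is joined to the carbonyl carbon C9; in `C[c:6]1[cH:8][c:9](=[O:5])[cH:10][c:1](C(C)C)[o:7]1` it is joined to the ring oxygen O7.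

What could be read into this before any calculation? The forecaster reasoned that C9 would be strongly electron-poor and that the bond to it would control the selectivity. The forecaster thought that the methyl group on C6 would push charge onto C8 and that C6 would carry positive charge more readily. It reasoned that C8 would be the nucleophilic end of the alkyne. The forecaster expected that C9 would bond to C8 and that O7 would swing toward C6. The forecaster argued that the rival pairing would put positive charge on the terminal carbon with no methyl group to support it. The forecaster expected that the substituted carbon at acyl oxygen path would have the lower barrier. It guessed a size for the gap as well.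

The level is ωB97M-V/def2-TZVP//B3LYP-D3(BJ)/def2-SVP in the gas phase and the energies are given in electronic energy, unless something else is named; a barrier is counted from the separated molecules. On the two barriers, the blind forecast that the substituted carbon at acyl oxygen path would have the lower barrier holds: the barrier in electronic energy above the separated molecules at ωB97M-V/def2-TZVP//B3LYP-D3(BJ)/def2-SVP in the gas phase on the substituted carbon at acyl oxygen path, 20.4 kcal/mol, is lower than that on the substituted carbon at ketene carbon path, 25.3 kcal/mol. The blind forecast of 3.5 kcal/mol for the gap by which the substituted carbon at acyl oxygen path would lie below the other, both barriers taken in electronic energy above the separated molecules at ωB97M-V/def2-TZVP//B3LYP-D3(BJ)/def2-SVP in the gas phase, came out 1.4 kcal/mol too small, which counts as a hit.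

Each path can now be followed to its transition state. Bond orders are Wiberg bond orders in the IAO basis and charges are IAO charges, at B3LYP-D3(BJ)/def2-SVP. Take the substituted carbon at ketene carbon path, with its new bonds O7-C8 and C9-C6. Here O7-C8 stands at 17% of its change in bond order at the transition state of the substituted carbon at ketene carbon path, and C9-C6 stands at 30% of its change in bond order. The other path has O7-C6 and C9-C8 as its new bonds. There O7-C6 stands at 12% of its change in bond order at the transition state of the substituted carbon at acyl oxygen path, and C9-C8 stands at 34% of its change in bond order. C9-C8 is further along than O7-C6 at the transition state of the substituted carbon at acyl oxygen path. The transition state is early in both paths.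

Now the two paths side by side. The barrier in electronic energy above the separated molecules at ωB97M-V/def2-TZVP//B3LYP-D3(BJ)/def2-SVP in the gas phase of the substituted carbon at ketene carbon path lies 4.9 kcal/mol above that of the substituted carbon at acyl oxygen path. The substituted carbon at acyl oxygen path is favoured over the substituted carbon at ketene carbon path, of the paths computed. The barriers can also be read with the method behind the geometries. The barrier in electronic energy above the separated molecules at B3LYP-D3(BJ)/def2-SVP in the gas phase on the substituted carbon at acyl oxygen path, 13.1 kcal/mol, is lower than that on the substituted carbon at ketene carbon path, 17.3 kcal/mol. For the two products, the reaction energy in electronic energy between the separate, relaxed molecules of the two sides at ωB97M-V/def2-TZVP//B3LYP-D3(BJ)/def2-SVP in the gas phase on the substituted carbon at acyl oxygen path, -58.9 kcal/mol, is lower than that on the substituted carbon at ketene carbon path, -56.9 kcal/mol.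

Next, the charges on the reacting atoms. At the ketene carbon, the charge on C9 at the transition state of the substituted carbon at acyl oxygen path, 0.43 e, and that at the transition state of the substituted carbon at ketene carbon path, 0.42 e, are about the same. For the alkyne carbons the calculation has C6 with a charge of 0.14 e at the transition state of the substituted carbon at acyl oxygen path and C8 with a charge of -0.27 e. On the other path the optimised structure has C6 with a charge of -0.08 e at the transition state of the substituted carbon at ketene carbon path and C8 with a charge of -0.07 e. At the acyl oxygen, the charge on O7 at the transition state of the substituted carbon at ketene carbon path, -0.43 e, is more positive than that at the transition state of the substituted carbon at acyl oxygen path, -0.47 e.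

Does the charge on the acyl oxygen go along with the barrier here?

In this pair the lower barrier in electronic energy above the separated molecules at ωB97M-V/def2-TZVP//B3LYP-D3(BJ)/def2-SVP in the gas phase goes with the more negative charge on O7 at the transition state.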